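`C/[CH:8]=[N:1]\[C@@H:4](N)[N:9](C)C`

To make N9-C8 and break C4-N9 in `C/[CH:8]=[N:1]\[C@@H:4](N)[N:9](C)C>>C[C@H:8](/[N:1]=[CH:4]/N)[N:9](C)C`, what has to happen at the reacting atoms, and how high is the barrier of this step? The steps classed with this one are steps that start from one molecule, taken from a public data set and computed anew; they share one pattern of bonds with it: a carbon-nitrogen bond forms, a carbon-nitrogen bond breaks, a carbon-nitrogen single bond becomes a double bond and a carbon-nitrogen double bond becomes a single bond. Membership goes by the changing bonds and by which of them share an atom, not by what else the molecule bears; the largest member has 10 non-hydrogen atoms. The reactant is an open-chain imine with its double bond between C8 and N1. C8 carries a methyl group and one hydrogen. N1 has a single bond to C4, the stereocentre of the reactant as drawn, and C4 carries one hydrogen, an amino group and N9, the nitrogen of a dimethylamino group. The methyl group and C4 are drawn on the same side of the double bond. C8 and C4 are the two neighbours of N1, and the dimethylamino group changes from one to the other: C4-N9 breaks, N9-C8 forms, C8-N1 drops to a single bond and C4-N1 rises to a double bond. At the saddle point C8, N1, C4 and N9 form a ring of four atoms. The product has its new double bond between N1 and C4, with C8 and the amino group drawn on opposite sides of it. C4 now bears one hydrogen and the amino group, and C8, bonded to N9, is the stereocentre as drawn. Electronic energies in the gas phase, barriers from the minimum at the reactant end of the path; both levels on geometries from B3LYP-D3(BJ)/def2-SVP. This step's barrier reads 48.7 kcal/mol at B3LYP/def2-SVP and 47.6 kcal/mol at B3LYP-D3(BJ)/def2-SVP, a move by -1.1 kcal/mol. Eight of ten of the 116 steps of its class computed alike show a move between -2.3 kcal/mol and 0.0 kcal/mol, with a median of -0.7 kcal/mol: this step lies inside that span. A median move of -0.7 kcal/mol is less than the scatter around it: the allowance counts for more than the median; for a next step computed alike expect the barrier at B3LYP-D3(BJ)/def2-SVP within 1.6 kcal/mol of its barrier at B3LYP/def2-SVP plus the class's median: in the class itself that held for eight of ten or more of the steps. For this step the sum of 48.7 kcal/mol and the median is 48.0 kcal/mol; the barrier at B3LYP-D3(BJ)/def2-SVP is 47.6 kcal/mol, 0.4 kcal/mol away, within the allowance; without the median the distance is 1.1 kcal/mol. This step is one of the 116 steps counted.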